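`COC(=O)[C:5](C(=O)OC)([CH3:6])[Se@:9](C)=[O:3]`

C5 carries two ester groups, a methyl group and selenium. The methyl carbon is C6, and one of its hydrogens is H6. Se9 bears a methyl group of its own and the doubly bonded oxygen O3. The reaction as drawn is `COC(=O)[C:5](C(=O)OC)([CH3:6])[Se@:9](C)=[O:3]>>COC(=O)[C:5](C(=O)OC)=[CH2:6].C[Se:9][OH:3]`.

As drawn, from left to right, this step is a selenoxide syn elimination.

Which bonds change? H6-O3 forms, and H6-C6 and C5-Se9 break. C6-C5 rises to a double bond, and Se9-O3 drops to a single bond. At the transition state the reacting atoms form a ring of five atoms.

What should such a step cost? The forecaster reasoned that the two ester groups should ease the climb through conjugation with the forming double bond. It thought that the weak carbon-selenium bond would help as well. The forecaster argued that the ordinary carbon-hydrogen bond on the methyl group would still demand a real barrier.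

Which way should the step run? The forecaster reasoned that a strong oxygen-hydrogen bond gained for a weak carbon-selenium bond lost should take it downhill. Conjugation of the product alkene with two carbonyl groups should add to that gain.

How high is the climb? The level is ωB97M-V/def2-TZVP//B3LYP-D3(BJ)/def2-SVP in the gas phase, the energies are given in electronic energy and a barrier is counted from the reactant at its lowest located minimum, unless something else is named. The saddle point presents a 22.6 kcal/mol barrier at ωB97M-V/def2-TZVP//B3LYP-D3(BJ)/def2-SVP in the gas phase, in electronic energy, above the reactant at its lowest located minimum. The blind forecast of 20.0 kcal/mol for the barrier in electronic energy above the reactant at its lowest located minimum at ωB97M-V/def2-TZVP//B3LYP-D3(BJ)/def2-SVP in the gas phase came out 2.6 kcal/mol too low.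

What does the kind of energy do to that number? Zero-point energy is the vibrational energy that a molecule keeps even in its lowest vibrational state. With this term the climb stands at a 19.9 kcal/mol barrier at ωB97M-V/def2-TZVP//B3LYP-D3(BJ)/def2-SVP in the gas phase, in electronic energy with zero-point energy, above the reactant at its lowest located minimum. At B3LYP-D3(BJ)/def2-SVP in the gas phase, electronic energy with zero-point energy in place of electronic energy lowers the barrier, counted from the reactant at its lowest located minimum, by 2.7 kcal/mol. Enthalpy comes next, with a 19.3 kcal/mol barrier at ωB97M-V/def2-TZVP//B3LYP-D3(BJ)/def2-SVP in the gas phase, in enthalpy, above the reactant at its lowest located minimum. At B3LYP-D3(BJ)/def2-SVP in the gas phase, enthalpy in place of electronic energy lowers the barrier, counted from the reactant at its lowest located minimum, by 3.3 kcal/mol. Free energy then brings a 20.4 kcal/mol barrier at ωB97M-V/def2-TZVP//B3LYP-D3(BJ)/def2-SVP in the gas phase, in free energy (harmonic, 1 atm), above the reactant at its lowest located minimum. The treatment of low modes brings a 20.4 kcal/mol barrier at ωB97M-V/def2-TZVP//B3LYP-D3(BJ)/def2-SVP in the gas phase, in free energy (low modes after Grimme, 1 atm), above the reactant at its lowest located minimum. The standard state comes last, and the harmonic form has a 20.4 kcal/mol barrier at ωB97M-V/def2-TZVP//B3LYP-D3(BJ)/def2-SVP in the gas phase, in free energy (harmonic, 1 M), above the reactant at its lowest located minimum. The low-mode form has a 20.4 kcal/mol barrier at ωB97M-V/def2-TZVP//B3LYP-D3(BJ)/def2-SVP in the gas phase, in free energy (low modes after Grimme, 1 M), above the reactant at its lowest located minimum.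

Where does the step lead? The path closes with a -7.8 kcal/mol reaction energy at B3LYP-D3(BJ)/def2-SVP in the gas phase, in electronic energy, between the minima at the two ends of the path. The calculation also has a -4.9 kcal/mol reaction energy at ωB97M-V/def2-TZVP//B3LYP-D3(BJ)/def2-SVP in the gas phase, in electronic energy, between the minima at the two ends of the path. It ends with a 2.5 kcal/mol reaction energy at ωB97M-V/def2-TZVP//B3LYP-D3(BJ)/def2-SVP in the gas phase, in electronic energy, between the separate, relaxed molecules of the two sides. The blind forecast of -8.0 kcal/mol for the reaction energy in electronic energy between the separate, relaxed molecules of the two sides at ωB97M-V/def2-TZVP//B3LYP-D3(BJ)/def2-SVP in the gas phase came out 10.5 kcal/mol too low.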